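Look first at the groups on the reacting atoms in this step: `O=[C:3]([N:7]=[N+:8]=[N-:2])[C:4]1(c2ccoc2)CC1>>[N:2]#[N:8].O=[C:3]=[N:7][C:4]1(c2ccoc2)CC1`. The step drawn here, read from left to right, is a Curtius rearrangement.

What sits on C3? It carries a carbonyl oxygen, the azide chain through N7, and C4. What sits on C4? Besides C3, it bears a furan ring, joined through a ring carbon that has no bond to the ring oxygen, and it is itself a member of a three-membered carbon ring whose other two atoms are methylene groups. The left side is one molecule, an acyl azide, whose azide chain runs N7, N8, N2, with a formal positive charge on N8 and a formal negative charge on N2.

What do you find on the right? Two molecules. One is dinitrogen, made of N2 and N8, with N8-N2 drawn as a triple bond. The other is an isocyanate, in which N7 stands between C3 and C4. Which bonds change? C4 passes from C3 to N7: C4-C3 breaks and C4-N7 forms. N7-N8 breaks as well, and C3-N7 rises to a double bond. Neither product carries a formal charge.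

By reaction energy is meant the difference between the separate, relaxed molecules of the two sides; both levels are run on one set of geometries, from B3LYP-D3(BJ)/def2-SVP; the comparison is of electronic energies in the gas phase. The reaction energy of this step is -41.2 kcal/mol at B3LYP-D3(BJ)/def2-SVP, -46.3 kcal/mol at B3LYP-D3(BJ)/def2-TZVP, a shift of -5.1 kcal/mol. For this class (224 counted steps), the median shift is -4.8 kcal/mol, with eight of ten between -5.4 kcal/mol and -4.5 kcal/mol; among those counted, this step lies inside that span. For a further step in this class, its reaction energy at B3LYP-D3(BJ)/def2-SVP less 4.8 kcal/mol stands for the one at B3LYP-D3(BJ)/def2-TZVP, usually to within 0.6 kcal/mol, as far as that span reaches from the median; it is the shift's spread that the margin measures: how near either level comes to the true value is another matter. On this step: -41.2 kcal/mol less 4.8 kcal/mol gives -46.0 kcal/mol, against -46.3 kcal/mol at B3LYP-D3(BJ)/def2-TZVP; the difference, 0.3 kcal/mol, is inside the margin.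

How often such an estimate holds was counted on some computed cases of the class; for further cases it may hold less often.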